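At the reactant end of the path nothing has started to change yet, and what we have in hand is one neutral ring compound, `Cn1nnc(C2OCCO2)n1`. With the atom labels on, the whole step reads `C[n:2]1[n:5][n:3][c:7](C2OCCO2)[n:9]1>>C[N-:2][N+:9]#[C:7]C1OCCO1.[N:5]#[N:3]`. As drawn, from left to right, this step is a loss of dinitrogen from a 2,5-disubstituted tetrazole to a nitrile imine.

Go through the reactant atom by atom, as with any drawing at the start of a synthesis. The ring has five members, four nitrogens and one carbon: N2, N5, N3, C7 and N9. N2 carries the methyl group and is bonded to N5 and N9. N5 is bonded to N3, N3 to C7, and C7 to N9, which closes the ring back to N2. Seen from the ring, N5 and N3 are neighbours on one path between N2 and C7, and N9 stands alone on the other path between the same two atoms. N5, N3 and N9 carry no substituent. C7 carries a saturated five-membered ring made of two oxygens, two methylene groups and one carbon, a dioxolane. That ring is attached to C7 through the carbon standing between its two oxygens, and this acetal carbon also bears one hydrogen. So the direct neighbours of the ring are a methyl carbon on N2 and an acetal carbon on C7.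

Now the bonds. Two ring bonds break, C7-N3 and N2-N5, and no new bond forms between atoms that were apart. These two cuts free the atoms N5 and N3, which leave as dinitrogen, `[N:5]#[N:3]`, and N5-N3 is the triple bond of that molecule. One molecule goes in and two come out. What stays behind is the open chain `C[N-:2][N+:9]#[C:7]C1OCCO1`: the methyl group on N2, then N9, then C7 with the dioxolane ring still attached. C7-N9 is drawn as a triple bond in this product, N9 bears the formal positive charge and N2 the formal negative charge. The link between N9 and N2 stays in place. The methyl group and the dioxolane ring come through with their own bonds as drawn in the reactant.

Counted from the minimum at the reactant end of the path, the energies are electronic, at B3LYP-D3(BJ)/def2-SVP in the gas phase; how far a bond has come is measured by the share made of its change in Wiberg bond order from end to end of the path. 45.0 kcal/mol is the barrier, +24.5 kcal/mol the reaction energy. At the saddle point C7-N3 measures 1.81 Å (bond order 0.51) and N2-N5 measures 2.21 Å (bond order 0.30). The 278 steps of its class, computed alike, have a median of 68% for how far the two breaking bonds have come at the saddle point, and eight of ten lie between 67% and 71%; here it is 70% on the mean: this step lies at the upper edge of that span, within a point of its end. Of these steps the half with a reaction energy of +19.6 kcal/mol or under has its saddle points at a median of 68%, the other half at 68%: within a point of each other: in this class the two halves do not part; this step is of the more uphill half. Beside two other classes computed alike, from the most downhill on, each with its median reaction energy and the median of how far the bonds have come at its saddle points: 99 steps of the kind a gas-phase shift of a hydrogen from oxygen to silicon within the Lewis adduct of a silylene with a single water or alcohol molecule, the second half of the insertion into the O-H bond: -55.3 kcal/mol, 60%; 132 steps of the kind a Chapman rearrangement: -18.7 kcal/mol, 46%; this step's own class, 278 steps: +19.6 kcal/mol, 68%. Within 3 points of the median of this step's class: there lie eight of ten or more of its steps, and so much a next step of the class has to allow for.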